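The bonds to be made and broken lie between the labelled atoms of this reaction: `COB(OC)[C@@H]1[C@@H](C)[C@H:5]2[CH:6]=[CH:3][C@@H:1]1[C:8](=O)[O:2]2>>O=[C:8]=[O:2].COB(OC)[C@@H]1[C@@H](C)[CH:5]=[CH:6][CH:3]=[CH:1]1`. The step drawn here, read from left to right, is a retro-Diels-Alder loss of carbon dioxide from the bicyclic adduct of a 2-pyrone and an alkene.

Two bonds break: C1-C8 and C5-O2. Nothing forms between atoms that were apart, and the remaining changes are changes of bond order between atoms already joined. The starting material, `COB(OC)[C@@H]1[C@@H](C)[C@H:5]2[CH:6]=[CH:3][C@@H:1]1[C:8](=O)[O:2]2`, is one molecule built on a six-membered carbocycle, with C1 and C5 standing opposite each other in that ring. These two atoms are the bridgeheads, and three links of two atoms each run between them. One link is the alkene, with C3 bonded to C1 and C6 bonded to C5. The second is the cyclic ester: C1 is bonded to the carbonyl carbon C8, C8 is bonded to the oxygen O2, and O2 is bonded to C5. The third is a pair of saturated carbons without labels. The one on C1 carries the dimethoxyboryl group, the one on C5 carries the methyl group, and each of them also has one hydrogen. None of their bonds changes. C1, C3, C5 and C6 each bear one hydrogen and no substituent of their own, and C8 carries its carbonyl oxygen.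

O2-C8 rises to a double bond, and C8 leaves with its two oxygens as carbon dioxide, `O=C=O`. C3-C6 drops to a single bond, while C1-C3 and C6-C5 each rise to a double bond. The ring left behind, `COB(OC)[C@H]1[CH:1]=[CH:3][CH:6]=[CH:5][C@@H]1C`, is a cyclohexadiene: its two new double bonds are joined through C3-C6, and C1 and C5, the former bridgeheads, are now alkene carbons.

Both barriers count from the reactant at its lowest located minimum, at B3LYP-D3(BJ)/def2-SVP, with geometries and harmonic frequencies of that level, as an ideal gas at 298.15 K and 1 atm; in this class one molecule passes through the saddle point. From electronic to Gibbs free energy a barrier adds three changes: zero-point energy, thermal enthalpy, and entropy times minus the temperature. The barrier goes from 31.2 kcal/mol in electronic energy to 28.4 kcal/mol in free energy: by -2.8 kcal/mol. The entropy term alone comes to -0.6 kcal/mol: a single molecule keeps its translation and nearly all its rotation on the way to the saddle point. Over 59 counted reactions of the class: a median of -3.1 kcal/mol, -3.6 kcal/mol to -2.7 kcal/mol for four in five; here it lies inside that range. Taking 3.1 kcal/mol off the electronic barrier of each of these reactions gave the one in free energy to within 0.5 kcal/mol in at least four cases in five: the margin to keep. For this reaction the median correction gives 28.1 kcal/mol, the computed barrier 28.4 kcal/mol: a gap of 0.3 kcal/mol, inside the margin.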